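`FC(F)(F)[C:7]#[N+:4][O-:3].C[C:1](C)=[N:8]C(F)(F)F`

Which bonds change when this nitrile oxide and this imine become one molecule, and what sits at the atoms that carry the change?

The ring in which the bonds change runs through C7, N4, O3, C1 and N8, as the labelled reaction has it: `FC(F)(F)[C:7]#[N+:4][O-:3].C[C:1](C)=[N:8]C(F)(F)F>>C[C:1]1(C)[O:3][N:4]=[C:7](C(F)(F)F)[N:8]1C(F)(F)F`. The step drawn here, read from left to right, is a 1,3-dipolar cycloaddition of a nitrile oxide to an imine.

The nitrile oxide `[O-:3][N+:4]#[C:7]C(F)(F)F` holds the unit C7, N4, O3, with a triple bond C7-N4 and a single bond N4-O3. N4 carries a formal positive charge and O3 a formal negative charge. C7 bears a trifluoromethyl group. The imine `C[C:1](C)=[N:8]C(F)(F)F` has its double bond between C1 and N8. C1 bears two methyl groups and N8 a trifluoromethyl group. The product `CC1(C)ON=C(C(F)(F)F)N1C(F)(F)F` is one molecule, and its ring holds five atoms.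

Two bonds form. C7-N8 joins the carbon of the nitrile oxide to the nitrogen of the imine, and it puts the two trifluoromethyl groups on neighbouring ring atoms. O3-C1 joins the oxygen of the nitrile oxide to the carbon of the imine. No bond between two atoms is gone on the product side. C7-N4 stands as a double bond in the product, and N8-C1 drops to a single bond. The formal charges on N4 and O3 are absent from the product. C1 is a quaternary ring carbon there, and O3 a ring oxygen with two single bonds.

The class is one in which two molecules become one; the geometries, the harmonic frequencies and the energies all come from one level, B3LYP-D3(BJ)/def2-SVP in the gas phase; each reaction energy is the difference between the separate, relaxed molecules of the two sides: what the product side has, less what the reactant side has. This step's reaction energy is -41.6 kcal/mol in electronic energy and -38.2 kcal/mol with zero-point energy: a correction of +3.4 kcal/mol. The correction is a change in zero-point energy, the energy that every vibration keeps even at absolute zero: two molecules end as one, so free motion has turned into further vibrations, and the product side holds more zero-point energy. Across all classes, over 22,029 computed steps in which two molecules become one (none larger than 28 non-hydrogen atoms), the median of the corrections is +4.5 kcal/mol and four in five fall between +3.4 kcal/mol and +5.6 kcal/mol; for a step whose class is not counted, that gives: electronic reaction energy plus 4.5 kcal/mol, margin 1.1 kcal/mol. That count is mostly of cycloadditions, though, and a whole class of any kind can lie outside its margin. The 74 steps counted for this class have their median correction at +4.1 kcal/mol, and four in five of the corrections lie between +3.5 kcal/mol and +5.0 kcal/mol; this step lies under that range. The reaction energy with zero-point energy of a further step of this class is estimated by its electronic reaction energy plus 4.1 kcal/mol, the margin being 0.9 kcal/mol, that range's farthest reach from its median; neither margin says how accurate a reaction energy is at this level: each measures the spread of the correction. For this step the coarser estimate is -37.1 kcal/mol, the computed value -38.2 kcal/mol: 1.1 kcal/mol away, inside the coarser rule's margin of 1.1 kcal/mol. Worked with the class's median, -41.6 kcal/mol plus 4.1 kcal/mol comes to -37.5 kcal/mol, 0.7 kcal/mol from the computed -38.2 kcal/mol, inside the class's margin of 0.9 kcal/mol; on this step the class's rule is the closer of the two; a step beyond the end of the class's range that lies nearer the median can still lie inside the class's margin, which is that range's longer side.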